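Bonds to make and break in `c1ccc([C:1]#[N+:4][N-:7][C:2](c2ccco2)=[CH2:3])cc1>>c1ccc([C:1]2=[N:4][N:7]=[C:2](c3ccco3)[CH2:3]2)cc1`: one bond forms, C1-C3, and three change order, N7-C2, C1-N4 and C2-C3. As drawn, from left to right, this step is a 1,5-electrocyclisation of an N-vinyl nitrile imine.

The reactant is an open chain of five atoms, C1, N4, N7, C2 and C3, with a ring hanging off each of the two carbons C1 and C2. Reading along it from the phenyl end: C1 carries the phenyl ring and has a triple bond to N4. N4 bears the formal positive charge and has a single bond to N7. N7 bears the formal negative charge, so the two charges stand on neighbouring nitrogens, and it has a single bond to C2. C2 carries the furan ring, attached through the furan carbon next to the ring oxygen, and has a double bond to C3. C3 is the methylene end of the chain, with two hydrogens. The chain ends are therefore C1, with no hydrogen on it, and C3.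

C1-C3 forms between those two ends, so a new ring of five atoms closes, and the product carries no formal charge. C1-N4 drops to a double bond. N7-C2 rises to a double bond. C2-C3 drops to a single bond. C3 is now a ring methylene between C1 and C2, still with its two hydrogens. The phenyl ring stays on C1 and the furan ring stays on C2, and the bonds inside those two rings are absent from the list of changes.

Both barriers count from the reactant at its lowest located minimum, at B3LYP-D3(BJ)/def2-SVP in the gas phase, with geometries and harmonic frequencies of that level; in this class one molecule passes through the saddle point. Added here is the change in zero-point energy, the energy that a molecule's vibrations keep even at absolute zero. In electronic energy 16.3 kcal/mol, with zero-point energy 15.7 kcal/mol: this reaction's correction comes to -0.6 kcal/mol. Four in five of 99 counted reactions of the class show a correction from -0.8 kcal/mol to -0.5 kcal/mol, median -0.7 kcal/mol. Taking 0.7 kcal/mol off the electronic barrier of each of these reactions gave the one with zero-point energy to within 0.2 kcal/mol in at least four cases in five: the margin to keep. 16.3 kcal/mol less 0.7 kcal/mol leaves 15.6 kcal/mol; computed: 15.7 kcal/mol; the gap, 0.1 kcal/mol, lies inside the margin.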